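`c1ccc(O[c:2]2[n:11][n:9][cH:5][n:6][n:4]2)cc1.[CH:10]#[CH:8]>>c1ccc(O[C@:2]23[N:11]=[N:9][C@H:5]([N:6]=[N:4]2)[CH:8]=[CH:10]3)cc1`

`CC(=O)N(C)[c:2]1[n:11][n:9][cH:5][n:6][n:4]1.[CH:10]#[CH:8]>>CC(=O)N(C)[C@:2]12[N:11]=[N:9][C@H:5]([N:6]=[N:4]1)[CH:8]=[CH:10]2`

Each of the two reactions drawn here, read from left to right, is a Diels-Alder reaction of an azine with an alkyne.

Same in both: the alkyne partner is acetylene, `[CH:10]#[CH:8]`, with its two carbons labelled C8 and C10. The azine is a tetrazine, a six-membered ring of four nitrogens and two carbons, running C2, N11, N9, C5, N6, N4 and back to C2. Reading the labels, C2 and C5 lie opposite each other in the ring, each flanked by two nitrogens: N4 and N11 on C2, N6 and N9 on C5. C5 carries a hydrogen in both members.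

Two bonds form in both members: C2-C10 and C5-C8. No bond breaks as drawn; the existing bonds change order instead. C2-N4, C2-N11, N6-C5 and N9-C5 each drop to a single bond. N4-N6 and N11-N9 each rise to a double bond. C10-C8 drops to a double bond.

The one thing changed is the group on C2. The phenoxy member has an oxygen on C2, and that oxygen carries a phenyl ring. The acetyl(methyl)amino member has a nitrogen on C2, and that nitrogen carries a methyl group and an acetyl group. In each member the group sits directly on a reacting atom, the carbon of the new bond C2-C10.

Each product is a bicycle with C2 and C5 as bridgeheads, joined by three two-atom bridges: N11-N9, N4-N6 and C10-C8. C2 keeps its group and C5 its hydrogen.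

The zero of both barriers is the separated molecules; the numbers compared are electronic energies in the gas phase; both levels use one set of geometries, optimised at B3LYP-D3(BJ)/def2-SVP; which barrier is the lower is said only for gaps over 1.0 kcal/mol.

The phenoxy member's barrier stands at 14.3 kcal/mol and the acetyl(methyl)amino member's at 14.5 kcal/mol at B3LYP-D3(BJ)/def2-SVP; with 0.2 kcal/mol between the two, the barriers are too close to call.

The phenoxy member comes to a barrier of 19.0 kcal/mol at ωB97M-V/def2-TZVP, the acetyl(methyl)amino member to one of 17.8 kcal/mol: the acetyl(methyl)amino member has the lower barrier, by 1.2 kcal/mol.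

With the change of level the phenoxy member's barrier moves by +4.7 kcal/mol and the acetyl(methyl)amino member's by +3.3 kcal/mol; with its sign, as the acetyl(methyl)amino member's barrier less the phenoxy member's, the gap reads +0.2 kcal/mol and then -1.2 kcal/mol: a move of 1.4 kcal/mol.

Among 50 counted pairs that 50 reactions of the class form, a single barrier moves by a median of 4.1 kcal/mol, the gap of a pair by a median of 0.4 kcal/mol, signs left aside; eight of ten gaps stay within 1.1 kcal/mol; the order that is called at B3LYP-D3(BJ)/def2-SVP, in 22 pairs, stands at ωB97M-V/def2-TZVP in 20, is turned round in none and is too close to call in 2; this pair is one of those counted.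

As for a further pair of this class, the gap at ωB97M-V/def2-TZVP is estimated as the gap at B3LYP-D3(BJ)/def2-SVP, plus or minus 1.1 kcal/mol in eight cases of ten; the barriers themselves move at least twice as far: 4.1 kcal/mol in the median against 0.4 kcal/mol; what is counted is what the change of level does to a pair's gap, not the error of either level.

The gap of this pair moves by 1.4 kcal/mol, which lies beyond the 1.1 kcal/mol that covers eight cases of ten; at B3LYP-D3(BJ)/def2-SVP the two are too close to call; at ωB97M-V/def2-TZVP the acetyl(methyl)amino member has the lower barrier.

How often such an estimate holds was counted on some computed cases of the class; for further cases it may hold less often.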